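Note to self: one saddle point, several honest numbers for its barrier. Start from the drawing: `COC(=O)[N-:8][N+:5](C)=[CH2:2].Fc1cc(F)cc([C:4]#[CH:1])c1>>COC(=O)[N:8]1[N:5](C)[CH2:2][C:4](c2cc(F)cc(F)c2)=[CH:1]1`. On the left molecule, N8 carries the ester group and a formal minus charge. It is bonded to N5, which has a methyl group and a formal plus charge. N5 is double-bonded to the methylene carbon C2. On the right molecule, C4 carries the difluorophenyl ring, and C1 is the terminal carbon with its hydrogen.

The step drawn here, read from left to right, is a 1,3-dipolar cycloaddition of an azomethine imine to an alkyne.

Two bonds form, C2-C4 and N8-C1. C2-N5 drops to a single bond. C4-C1 is drawn triple on the left and double on the right. The product is a five-membered ring with one carbon-carbon double bond in it.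

Now the forecast from the structures alone. The forecaster reasoned that the ester group on N8 would spread the negative charge and make the dipole less nucleophilic, and that this would raise the barrier somewhat. The fluorine atoms should pull electron density out of the alkyne and, the forecaster thought, help the methylene end attack C4, but that polarity is probably mistaken: the dipole's nucleophilic end is N8, which bonds to C1. The forecaster argued that an alkyne would be a less reactive partner than a comparable alkene since its triple bond would be stiff. The forecaster expected a negative reaction energy from trading two pi bonds for two new single bonds. Loss of the charge separation should add to this. So should conjugation of the new double bond with the aryl ring and with the nitrogen carrying the ester group.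

Next question: how high is the saddle point?

Unless the sentence names something else, read every energy as electronic energy at ωB97M-V/def2-TZVP on geometries from B3LYP-D3(BJ)/def2-SVP in the gas phase and every barrier as measured from the separated molecules.

For this step the calculation gives an 8.4 kcal/mol barrier at ωB97M-V/def2-TZVP//B3LYP-D3(BJ)/def2-SVP in the gas phase, in electronic energy, above the separated molecules.

The blind forecast of 19.0 kcal/mol for the barrier in electronic energy above the separated molecules at ωB97M-V/def2-TZVP//B3LYP-D3(BJ)/def2-SVP in the gas phase lies 10.6 kcal/mol over the calculated value.

Now the same saddle point under other methods. Level after level on the same structures (the saddle point and the minima on both sides, from B3LYP-D3(BJ)/def2-SVP), the barrier in electronic energy above the separated molecules in the gas phase reads 4.9 kcal/mol at B3LYP-D3(BJ)/def2-SVP, 4.6 kcal/mol at B3LYP-D3(BJ)/6-31G(d), 9.7 kcal/mol at M06-2X/def2-TZVP and 8.4 kcal/mol at ωB97M-V/def2-TZVP.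

Changing the basis set alone: from B3LYP-D3(BJ)/def2-SVP to B3LYP-D3(BJ)/6-31G(d)//B3LYP-D3(BJ)/def2-SVP the barrier, counted from the separated molecules, moves by 0.3 kcal/mol: the two values count as about the same; both barriers are in electronic energy in the gas phase.

Changing functional and basis set both: from B3LYP-D3(BJ)/def2-SVP to M06-2X/def2-TZVP//B3LYP-D3(BJ)/def2-SVP the barrier, counted from the separated molecules, rises by 4.8 kcal/mol; both barriers are in electronic energy in the gas phase.

One more set of shifts remains. The barrier, counted from the separated molecules, rises by 3.4 kcal/mol on the way from the gas phase into a conductor-like polarizable continuum model of acetonitrile, at B3LYP-D3(BJ)/def2-SVP, in electronic energy.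

The second model for that solvent: the barrier, counted from the separated molecules, rises by 2.4 kcal/mol on the way from the gas phase into the SMD (solvation model based on density) continuum model of acetonitrile, at B3LYP-D3(BJ)/def2-SVP, in electronic energy.

Moving to the other solvent, the barrier, counted from the separated molecules, rises by 1.8 kcal/mol on the way from the gas phase into a conductor-like polarizable continuum model of toluene, at B3LYP-D3(BJ)/def2-SVP, in electronic energy.

Its second model completes the set: the barrier, counted from the separated molecules, moves by 1.0 kcal/mol on the way from the gas phase into the SMD (solvation model based on density) continuum model of toluene, at B3LYP-D3(BJ)/def2-SVP, in electronic energy: the two values count as about the same.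

Last, where the step leads.

The path has a -57.1 kcal/mol reaction energy at ωB97M-V/def2-TZVP//B3LYP-D3(BJ)/def2-SVP in the gas phase, in electronic energy, between the minima at the two ends of the path.

The geometry's own level gives a -57.4 kcal/mol reaction energy at B3LYP-D3(BJ)/def2-SVP in the gas phase, in electronic energy, between the minima at the two ends of the path.

The separated species show a -64.5 kcal/mol reaction energy at ωB97M-V/def2-TZVP//B3LYP-D3(BJ)/def2-SVP in the gas phase, in electronic energy, between the separate, relaxed molecules of the two sides.

The blind forecast of -47.0 kcal/mol for the reaction energy in electronic energy between the separate, relaxed molecules of the two sides at ωB97M-V/def2-TZVP//B3LYP-D3(BJ)/def2-SVP in the gas phase lies 17.5 kcal/mol over the calculated value.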